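`[CH:9]#[N+:3][O-:6].C[C:7](C)=[CH:2]C=O>>C[C:7]1(C)[CH:9]=[N:3][O:6][C@H:2]1C=O`

`[CH:9]#[N+:3][O-:6].C[C:7](C)=[CH:2]Cl>>C[C:7]1(C)[CH:9]=[N:3][O:6][C@@H:2]1Cl`

The two reactions shown share their class: either one, taken from left to right as drawn, is a 1,3-dipolar cycloaddition of a nitrile oxide to an alkene.

The formyl member and the chloro member start from the same nitrile oxide, the chain of C9, N3 and O6, and from an alkene whose C7 carries two methyl groups and whose C2 carries one hydrogen. The left-hand side of each reaction holds these two separate molecules. The right-hand side of each holds one molecule with a ring of five atoms: C7, C9, N3, O6 and C2. That ring has two bonds that the left-hand side lacks: C9-C7 forms and O6-C2 forms. The C7-C2 double bond drops to a single bond, the C9-N3 triple bond is a double bond on the right-hand side, and the formal charges on N3 and O6 are gone. The one changed group is the formyl group of the formyl member, which is the chloro group in the chloro member. On both sides of each reaction it sits directly on C2, an atom whose bonds change.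

Neither the level nor the medium changes: each number is a reaction energy at B3LYP-D3(BJ)/def2-SVP in the gas phase; a reaction energy is, for both members, the difference between the separate, relaxed molecules of the two sides, left-hand side subtracted from right-hand side; lower means further towards the negative; at 1.0 kcal/mol or less apart, two reaction energies are too close to call; the same structures, optimised at B3LYP-D3(BJ)/def2-SVP, are used for both kinds of energy, and the harmonic frequencies come from that level; zero-point correction means adding, for each molecule, the energy that its harmonic vibrations keep at absolute zero.

In electronic energy the formyl member shows a reaction energy of -34.3 kcal/mol, the chloro member one of -41.5 kcal/mol; the difference comes to 7.2 kcal/mol, and the lower value belongs to the chloro member.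

For the reaction energy in the zero-point-corrected energy the calculation returns -29.7 kcal/mol for the formyl member and -36.3 kcal/mol for the chloro member: the chloro member is lower in reaction energy by 6.6 kcal/mol.

The chloro member's reaction energy less the formyl member's equals the energy of an exchange on paper, in which the chloro member's reaction runs forwards and the formyl member's backwards.

Between electronic energy and the zero-point-corrected energy the shifts in reaction energy are +4.6 kcal/mol for the formyl member, +5.2 kcal/mol for the chloro member; the difference reads -7.2 kcal/mol in electronic energy and -6.6 kcal/mol in the zero-point-corrected energy and so changes by 0.6 kcal/mol.

Within the class (935 counted pairs from 1,017 reactions), the median sizes are 3.8 kcal/mol for the shift of a reaction energy and 0.2 kcal/mol for the change of a difference; in eight pairs out of ten the change stays at 0.6 kcal/mol or less; a lower member is named in electronic energy in 676 pairs; in the zero-point-corrected energy that member stays lower in 644, gives way in none, and the call is too close in 32; the pairs counted for the class include this pair.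

If a further pair from the class is to be judged, the difference in electronic energy is kept as the estimate in the zero-point-corrected energy, with 0.6 kcal/mol either way covering eight cases out of ten; the ranking is kept in 644 of 676 ranked pairs; a difference changes by 0.2 kcal/mol in the median, a reaction energy on its own shifts by 3.8 kcal/mol: at least twice as much; what is measured is the change of the kind of energy, not the error of the harmonic treatment.

The rule, applied to this pair, misses by 0.6 kcal/mol, within the 0.6 kcal/mol allowed; the ranking is the same both times: the chloro member lies lower in electronic energy and in the zero-point-corrected energy.

How often such an estimate holds was counted on some computed cases of the class; for further cases it may hold less often.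

On the same geometries the more reliable ωB97M-V/def2-TZVP gives electronic reaction energies of -43.7 kcal/mol for the formyl member and -48.5 kcal/mol for the chloro member.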